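In `C=[CH:7][O:4]/[C:6](N)=[CH:8]/C>>C=[CH:7][CH:8](C)[C:6](N)=[O:4]`, the reactant side shows an amino group on C6, which is also bonded to O4, a methyl group and a hydrogen on C8, and a terminal methylene group and a hydrogen on C7, the carbon on the other side of O4.

A carbon-carbon bond forms, a carbon-oxygen bond breaks, a carbon-oxygen single bond becomes a double bond and a carbon-carbon double bond becomes a single bond: this step and the other members of its class, steps that start from one molecule, taken from a public data set and computed anew, share this pattern of bonds. Membership goes by the changing bonds and by which of them share an atom, not by what else the molecule bears; the largest member has 10 non-hydrogen atoms.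

Read as a vinyl ether, the reactant has O4 bridging C7 of the vinyl unit and C6 of a second carbon-carbon double bond, the one between C6 and C8. The new bond C7-C8 joins the vinyl carbon that is bonded to O4 to the methyl-bearing end of that second double bond. C7-O4 breaks, which detaches the vinyl unit from oxygen. C6-O4 rises to a double bond, and C6-C8 drops to a single bond. At the saddle point, the reacting atoms C6, O4, C7 and C8 form a ring of four atoms. The product, a primary amide, has a carbonyl group at C6, whose oxygen is O4, and C8 now bears the vinyl unit through C7 alongside the methyl group, a hydrogen and the amide carbon C6.

In this class one molecule passes through the saddle point; its barriers here are measured from the minimum at the reactant end of the path, at B3LYP-D3(BJ)/def2-SVP, gas phase, on that level's own geometries and harmonic frequencies. A barrier with zero-point energy is the electronic barrier plus the change in the energy that vibrations retain at absolute zero. This step's barrier: 52.9 kcal/mol in electronic energy, 51.0 kcal/mol with zero-point energy; the correction is -1.9 kcal/mol. Over 79 counted steps of the class: a median correction of -2.3 kcal/mol, -3.1 kcal/mol to -1.4 kcal/mol for four in five; this step's correction lies inside that range. With only the electronic barrier of a further step in hand: take off 2.3 kcal/mol, keep 0.9 kcal/mol as margin; at least four of five counted steps lay inside. Applied here the rule yields 50.6 kcal/mol, the calculation 51.0 kcal/mol; that leaves 0.4 kcal/mol, which is inside the margin.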